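Student: Can you take me through this step between the substrate and the methanethiolate?

Tutor: Gladly. Begin with the drawing: `C(C)n1cc(c(=O)c2cc(N3CCCC3)[c:4]([Cl:9])cc12)-c1csc(N)n1.C[S-:5]>>c1([c:4]([S:5]C)cc2n(cc(c(c2c1)=O)-c1csc(N)n1)CC)N1CCCC1.[Cl-:9]`. The substrate has two fused six-membered rings. One of them holds a ring nitrogen with an ethyl group, a carbonyl group and a thiazole ring bearing an amino group. The other is a carbon ring, and C4 belongs to it. Cl9 is bonded to C4. Of the ring atoms next to C4, one carries the pyrrolidine ring through its nitrogen and the other carries a hydrogen. In the methanethiolate, S5 bears the negative charge and a methyl group.

As drawn, the step is an attack by an anion on an aromatic carbon that carries a halogen. Comparing the two sides, C4-S5 forms and C4-Cl9 breaks. On the product side, C4 carries S5 with its methyl group, and Cl9 stands alone as an anion.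

That leaves three questions. What do these two bonds look like at the transition state? Which partner gives up electrons there? And how much energy does the step involve?

Take the geometry. The substrate shows C4-Cl9 of length 1.74 Å at the path's start. The saddle point shows lengths of 2.26 Å for C4-S5 and 1.81 Å for C4-Cl9 at the saddle point, and the product has C4-S5 at 1.76 Å in the path's last minimum.

GFN2-xTB gave the Wiberg bond orders and the charges. How far has each bond changed at the transition state? The calculation shows C4-S5 with a bond order of 0.44 at the saddle, next to C4-Cl9 with a bond order of 0.89.

Now for the electrons. The methanethiolate has given up charge at the saddle point, and the substrate has taken up charge at the transition state.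

Next, the energies. Counting starts at the complex of both partners, with gas-phase electronic energy, except where stated. The source of the energies and structures is a neural network potential named OrbMol v2. How high does the barrier lie? This step has a barrier that comes to 10.8 kcal/mol. And what separates the two sides? The computed answer is a reaction energy of -45.3 kcal/mol from start to end of the path, where the products stay together as one complex. One starting conformer lies behind the barrier. The potential was trained to match ωB97M-V/def2-TZVPD. A fit to DFT on related steps lowered the energy of the saddle point by three tenths of a kcal/mol.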